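`COc1cccc([C:3](=[CH2:2])[CH2:5][Se@@:1](C)=[O:7])c1>>COc1cccc([C:3]([CH2:2][O:7][Se:1]C)=[CH2:5])c1`

`CC(C)(C)O[C:3](=[CH2:2])[CH2:5][Se@@:1](C)=[O:7]>>CC(C)(C)O[C:3]([CH2:2][O:7][Se:1]C)=[CH2:5]`

The two reactions drawn here belong to one class: read from left to right, each is a [2,3]-sigmatropic rearrangement of an allylic sulfoxide or selenoxide (the Mislow-Evans type).

One thing separates the two structures: the group on C3. In the 3-methoxyphenyl member, C3 carries a benzene ring joined through one ring carbon, with a methoxy group at the meta position of that ring. In the tert-butoxy member, C3 carries an oxygen atom, and that oxygen carries a tert-butyl group. The rest is the same in both molecules. C3 is double-bonded to the methylene carbon C2 and singly bonded to the methylene carbon C5. C5 is bonded to Se1, and Se1 carries a methyl group and the oxygen O7. Both reactions make and break the same bonds: C2-O7 forms and C5-Se1 breaks. C2-C3 drops to a single bond, C3-C5 rises to a double bond, and Se1-O7 drops to a single bond. The reacting atoms Se1, O7, C2, C3 and C5 form a ring of five atoms at the transition state. C3 keeps its three neighbours. The changed group stands on this carbon, next to C2 and C5, the two carbons at which a bond forms or breaks. Each product is an alkene with a methylene end at C5. Its C2 carries O7, O7 carries Se1, and Se1 keeps its methyl group.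

The two barriers have the same kind of zero: the reactant at its lowest located minimum; no structure is optimised anew for either level: the geometries are those of B3LYP-D3(BJ)/def2-SVP; electronic energy and the gas phase apply to every barrier here; no lower barrier is named where the two lie within 1.0 kcal/mol.

At B3LYP/def2-SVP, the 3-methoxyphenyl member has a barrier of 13.3 kcal/mol and the tert-butoxy member one of 15.2 kcal/mol, a gap of 1.9 kcal/mol with the 3-methoxyphenyl member as the lower.

The 3-methoxyphenyl member comes to a barrier of 13.4 kcal/mol at B3LYP-D3(BJ)/def2-SVP, the tert-butoxy member to one of 13.4 kcal/mol; to the tenth there is no gap: too close to call.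

The change from B3LYP/def2-SVP to B3LYP-D3(BJ)/def2-SVP moves the 3-methoxyphenyl member's barrier by +0.1 kcal/mol and the tert-butoxy member's by -1.8 kcal/mol; the gap between the two, counted as the tert-butoxy member's barrier less the 3-methoxyphenyl member's, changes from +1.9 kcal/mol to 0.0 kcal/mol, by 1.9 kcal/mol.

Taking the counted pairs of the class together, 156 pairs of 125 reactions, by size, the median move is 0.9 kcal/mol for a barrier and 0.5 kcal/mol for a gap, and eight gaps of ten move by 1.6 kcal/mol or less; where the gap is called at B3LYP/def2-SVP, in 88 pairs, the order holds at B3LYP-D3(BJ)/def2-SVP in 72, turns in none and is too close to call in 16; this pair is among those counted.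

For a further pair of this class, carry the gap over from B3LYP/def2-SVP to B3LYP-D3(BJ)/def2-SVP unchanged and allow 1.6 kcal/mol, which covers eight cases of ten; a barrier by itself moves by 0.9 kcal/mol in the median, more than a gap (0.5 kcal/mol) but less than twice as far; what is counted is what the change of level does to a pair's gap, not the error of either level.

Here the gap moves by 1.9 kcal/mol, which is beyond the allowance of 1.6 kcal/mol; and the order that is called at B3LYP/def2-SVP cannot be called at B3LYP-D3(BJ)/def2-SVP.

How often such an estimate holds was counted on some computed cases of the class; for further cases it may hold less often.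

On the same geometries the more reliable ωB97M-V/def2-TZVP gives barriers of 23.6 kcal/mol for the tert-butoxy member and 19.7 kcal/mol for the 3-methoxyphenyl member. By those values the 3-methoxyphenyl member has the lower barrier.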